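Notes to self, one saddle point and its many barriers. Which groups sit on the reacting atoms? The drawing: `C[C:3](=[O:4])[C:9](C1OCCO1)=[C:10]=[O:6].C[C:5]#[C:2]C>>C[c:3]1[o:4][c:5](C)[c:2](C)[c:10](=[O:6])[c:9]1C1OCCO1`. C3 carries a methyl group and the carbonyl oxygen O4. Its neighbour C9 carries the dioxolane ring and is double-bonded to C10, the central ketene carbon, which carries O6. In the other molecule, C5 and C2 are the two ends of the triple bond, each with a methyl group. Two bonds form, O4-C5 and C10-C2. The product has a new six-membered ring with one oxygen in it.

The step drawn here, read from left to right, is a [4+2] cycloaddition of an alpha-oxoketene with an alkyne to a 4H-pyran-4-one.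

From the structures one would expect C10 to be the electrophilic end. The forecaster reasoned that the delocalized ketene should cost a little in the barrier. The dioxolane was expected to add a small penalty. It reasoned that the two methyl groups should help the attack on C10. It reasoned that an alkyne should be a sluggish partner because its pi system is stiff. The forecaster expected a barrier above that of a ketene meeting an electron-rich alkene. For the reaction energy, the forecaster reasoned that two pi bonds would give way to two sigma bonds, and that the ketene's high-energy carbon-carbon pi bond would be among those lost. It expected the new ring to add a pull toward the product.

Convention for these notes: unless something else is named, an energy here is an electronic energy at ωB97M-V/def2-TZVP on geometries from B3LYP-D3(BJ)/def2-SVP in the gas phase, and a barrier is counted from the separated molecules. The calculation has a barrier of 23.9 kcal/mol in electronic energy above the separated molecules at ωB97M-V/def2-TZVP//B3LYP-D3(BJ)/def2-SVP in the gas phase. On the height, the blind forecast of 26.0 kcal/mol for the barrier in electronic energy above the separated molecules at ωB97M-V/def2-TZVP//B3LYP-D3(BJ)/def2-SVP in the gas phase came out 2.1 kcal/mol too high.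

Now the kinds of energy, one by one. Zero-point energy is the vibrational energy a molecule keeps even at absolute zero. Including it, the step has a barrier of 25.1 kcal/mol in electronic energy with zero-point energy above the separated molecules at ωB97M-V/def2-TZVP//B3LYP-D3(BJ)/def2-SVP in the gas phase. Enthalpy comes out as a barrier of 24.3 kcal/mol in enthalpy above the separated molecules at ωB97M-V/def2-TZVP//B3LYP-D3(BJ)/def2-SVP in the gas phase. For the harmonic free energy I note a barrier of 37.9 kcal/mol in free energy (harmonic, 1 atm) above the separated molecules at ωB97M-V/def2-TZVP//B3LYP-D3(BJ)/def2-SVP in the gas phase. Going from electronic energy to free energy (harmonic, 1 atm) at B3LYP-D3(BJ)/def2-SVP in the gas phase raises the barrier, counted from the separated molecules, by 14.0 kcal/mol. Treating the low modes after Grimme leaves a barrier of 37.9 kcal/mol in free energy (low modes after Grimme, 1 atm) above the separated molecules at ωB97M-V/def2-TZVP//B3LYP-D3(BJ)/def2-SVP in the gas phase. With the standard state changed, the same treatment of low modes gives a barrier of 36.0 kcal/mol in free energy (low modes after Grimme, 1 M) above the separated molecules at ωB97M-V/def2-TZVP//B3LYP-D3(BJ)/def2-SVP in the gas phase.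

So far every count starts at the separated molecules. Where else can it start? The other zero is the complex of the two partners. From there the saddle point stands at a barrier of 28.8 kcal/mol in electronic energy above the complex of the two partners at ωB97M-V/def2-TZVP//B3LYP-D3(BJ)/def2-SVP in the gas phase. With low modes after Grimme, that zero yields a barrier of 30.7 kcal/mol in free energy (low modes after Grimme, 1 atm) above the complex of the two partners at ωB97M-V/def2-TZVP//B3LYP-D3(BJ)/def2-SVP in the gas phase. Comparing the two zeros directly, counted from the complex of the two partners the barrier in electronic energy at B3LYP-D3(BJ)/def2-SVP in the gas phase is 7.0 kcal/mol higher than counted from the separated molecules. One caution: in a basis of this size each partner borrows the other's basis functions once the two are close, which lowers the complex and the transition state by a few kcal/mol against the separated molecules (basis-set superposition).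

Last question: where does the step lead? The path has a -49.5 kcal/mol reaction energy in electronic energy between the minima at the two ends of the path at ωB97M-V/def2-TZVP//B3LYP-D3(BJ)/def2-SVP in the gas phase. The geometry level has a -53.0 kcal/mol reaction energy in electronic energy between the minima at the two ends of the path at B3LYP-D3(BJ)/def2-SVP in the gas phase. The two sides have a -55.8 kcal/mol reaction energy in electronic energy between the separate, relaxed molecules of the two sides at ωB97M-V/def2-TZVP//B3LYP-D3(BJ)/def2-SVP in the gas phase. The blind forecast of -52.0 kcal/mol for the reaction energy in electronic energy between the separate, relaxed molecules of the two sides at ωB97M-V/def2-TZVP//B3LYP-D3(BJ)/def2-SVP in the gas phase came out 3.8 kcal/mol too high.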